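Which bonds between the labelled atoms have to be made and broken in `F[C:9]1=[C:6](c2ccccc2)[O:4][C:8](=[O:2])[C:7]1=[O:5]>>[O+:2]#[C-:8].F[C:9]([C:6](c1ccccc1)=[O:4])=[C:7]=[O:5]`? The step drawn here, read from left to right, is a loss of carbon monoxide from a furan-2,3-dione to an alpha-oxoketene.

Two bonds have to be broken, O4-C8 and C8-C7, and no bond forms between atoms that stand apart in the reactant. The reactant `[O:2]=[C:8]1[O:4][C:6](c2ccccc2)=[C:9](F)[C:7]1=[O:5]` holds a five-membered ring of C9, C6, O4, C8 and C7. O4 is the ring oxygen, bonded to C6 and C8. C8 carries O2 as a carbonyl group, and C7, its direct neighbour in the ring, carries O5 as a second carbonyl group. C7 is also bonded to C9. The ring's carbon-carbon double bond joins C9 and C6; C9 bears the fluorine and C6 bears the phenyl group. No ring atom bears hydrogen.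

Both broken bonds end at C8, so O2 is the one atom that stays bonded to C8. These two atoms make up the small product `[C-:8]#[O+:2]`: C8-O2 rises to a triple bond, with a formal negative charge on C8 and a formal positive charge on O2. The five-membered ring is gone, and the other product `[O:5]=[C:7]=[C:9](F)[C:6](=[O:4])c1ccccc1` is an open chain. In it, O4-C6 rises to a double bond, which makes C6 a ketone carbon bearing the phenyl group. C9-C6 drops to a single bond, and C7-C9 rises to a double bond, which gives the ketene unit of C9, C7 and O5. The carbon-fluorine bond and the bond from C6 to the phenyl group stand unchanged in the drawing.

In this class one molecule passes through the saddle point; level, geometries and harmonic frequencies: B3LYP-D3(BJ)/def2-SVP, gas phase; both barriers count from the reactant at its lowest located minimum. The energy that vibrations keep at absolute zero, the zero-point energy, differs between starting point and saddle point: that difference is added. A correction of -3.2 kcal/mol leads from 36.3 kcal/mol in electronic energy to 33.1 kcal/mol with zero-point energy. 313 reactions counted for the class: a median correction of -2.8 kcal/mol, four in five between -3.0 kcal/mol and -2.5 kcal/mol. Taking 2.8 kcal/mol off the electronic barrier of each of these reactions gave the one with zero-point energy to within 0.3 kcal/mol in at least four cases in five: the margin to keep. Here: 33.5 kcal/mol with the median correction, 33.1 kcal/mol by the calculation: 0.4 kcal/mol apart, outside the margin.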